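`c1coc([C:7]([O:9][CH2:8][CH:1]=[CH2:3])=[S:6])n1>>c1coc([C:7](=[O:9])[S:6][CH2:3][CH:1]=[CH2:8])n1`

`CC(C)[C:7]([O:9][CH2:8][CH:1]=[CH2:3])=[S:6]>>CC(C)[C:7](=[O:9])[S:6][CH2:3][CH:1]=[CH2:8]`

Each of the two reactions drawn here, read from left to right, is a [3,3] rearrangement of an O-allylic thiono compound to the S-allylic thiolo compound, drawn as one step.

The single change between the two structures is the group on C7: the oxazol-2-yl member carries there a ring of five atoms, holding one oxygen and one nitrogen and joined to C7 through the carbon that stands between these two, and the isopropyl member carries a branched group of three carbons, joined through its central carbon. Everything else in the two reactants is the same. C7 bears S6 through a double bond and O9 through a single bond, and O9 bears an allyl group, with C8 as its methylene carbon, C1 as its central carbon and C3 as its terminal alkene carbon. In both reactions S6-C3 forms and O9-C8 breaks. C7-O9 rises to a double bond, S6-C7 drops to a single bond, C8-C1 rises to a double bond and C1-C3 drops to a single bond. C7, the seat of the changed group, keeps the same three neighbours, and S6 and O9, joined to it, are the atoms that gain and lose a bond. Each product is a thiolo compound in which C7 bears O9 through a double bond and S6 through a single bond, and S6 bears the allyl group through C3, with C8 now its terminal alkene carbon.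

At 1.0 kcal/mol or less a gap counts as too close to call; all barriers here are electronic energies in the gas phase; a barrier means, for both members, the height above the reactant at its lowest located minimum; the geometries come from B3LYP-D3(BJ)/def2-SVP for both levels. Each member's transition state is a boat; the chair paths are not compared here. At B3LYP/def2-SVP the calculation gives 30.6 kcal/mol for the oxazol-2-yl member and 29.2 kcal/mol for the isopropyl member; the gap is 1.4 kcal/mol, and the lower barrier is the isopropyl member's. The oxazol-2-yl member's barrier stands at 28.5 kcal/mol and the isopropyl member's at 27.6 kcal/mol at B3LYP-D3(BJ)/def2-SVP, a gap of 0.9 kcal/mol: too close to call. The oxazol-2-yl member's barrier moves by -2.1 kcal/mol from B3LYP/def2-SVP to B3LYP-D3(BJ)/def2-SVP, the isopropyl member's by -1.6 kcal/mol; taken as the isopropyl member's barrier less the oxazol-2-yl member's, the gap is -1.4 kcal/mol at B3LYP/def2-SVP and -0.9 kcal/mol at B3LYP-D3(BJ)/def2-SVP, a move of 0.5 kcal/mol. Across 143 counted pairs of 121 reactions in this class, barriers move by 2.5 kcal/mol in the median, gaps by 0.8 kcal/mol, each taken without its sign; in eight of ten pairs the gap moves by 1.6 kcal/mol at most; among the 77 pairs with a called gap at B3LYP/def2-SVP the order is the same at B3LYP-D3(BJ)/def2-SVP for 55, the other way round for 3 and too close to call for 19; this pair is among those counted. With a further pair of the class in view, what the gap is at B3LYP/def2-SVP serves as the estimate at B3LYP-D3(BJ)/def2-SVP, and eight of ten stay within 1.6 kcal/mol of that; a barrier by itself moves by 2.5 kcal/mol in the median, at least twice as far as a gap (0.8 kcal/mol); the 1.6 kcal/mol comes from the spread of the gaps' moves and says nothing of the error of either level. This pair's gap moves by 0.5 kcal/mol, within the allowance of 1.6 kcal/mol; the pair's order, called at B3LYP/def2-SVP, comes too close to call at B3LYP-D3(BJ)/def2-SVP.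

How often such an estimate holds was counted on some computed cases of the class; for further cases it may hold less often.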